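As drawn in `COC(=O)[C:6]1=[CH:5][C@@H:1]2[C@@H]([N+](=O)[O-])[C@H](C)[C@H:8]1[O:2][C:3]2=O>>COC(=O)[C:6]1=[CH:8][C@@H](C)[C@H]([N+](=O)[O-])[CH:1]=[CH:5]1.O=[C:3]=[O:2]`, a methyl ester group sits on C6, and C6 is joined by a double bond to C5, which bears one hydrogen. The other ring neighbour of C6 is C8, which bears one hydrogen and the oxygen O2. C1 bears one hydrogen and the carbonyl carbon C3, whose remaining single bond goes to O2. The ring neighbour of C1 on the side away from C5 carries a nitro group, and the carbon between that one and C8 carries a methyl group. The reactant is a ring of six carbon atoms with one carbon-carbon double bond, and a two-atom link, a carbonyl carbon and an oxygen, joins two carbons of that ring. The reaction breaks two bonds, C1-C3 and C8-O2, and the link leaves as carbon dioxide, in which O2-C3 rises to a double bond. In the carbon ring left behind, C1-C5 and C6-C8 rise to double bonds and C5-C6 drops to a single bond. C1 and C8, which held the link, now bear one hydrogen and one ring double bond each. This reaction's class has a card (the numbers of one class's reactions, counted together), which rests on 30 reactions of our own computing; each is, as drawn, a retro-Diels-Alder loss of carbon dioxide from the bicyclic adduct of a 2-pyrone and an alkene; all of them start from the adduct of 2-pyrone, methyl 2-pyrone-3-carboxylate or methyl 2-pyrone-5-carboxylate, and an alkene that bears two or three groups on its double bond. The setting: electronic energy, ωB97M-V/def2-TZVP//B3LYP-D3(BJ)/def2-SVP, the gas phase; a barrier is measured from the minimum at the reactant end of the path. Half of the card's barriers lie under 38.5 kcal/mol, half over it; the middle eight tenths reach from 37.2 kcal/mol to 40.1 kcal/mol. As an estimate for a member left out, the median of the others has a mean absolute error of 1.2 kcal/mol; for 93% of the members it lies within two kcal/mol. The estimate for this reaction is 38.5 kcal/mol: the median of the members beside it. The calculation on this reaction itself puts the barrier at 38.4 kcal/mol. Against the card's middle eight tenths this barrier lies inside the span. The estimate stands 0.1 kcal/mol too high, which is smaller than the 1.2 kcal/mol that the card errs by on the mean. At the saddle point, in eight of ten of the card's reactions C1-C3 measures between 1.77 Å and 1.85 Å; the card's estimate is 1.81 Å, the calculated length 1.86 Å; in eight of ten of the card's reactions C8-O2 measures between 2.11 Å and 2.23 Å; the card's estimate is 2.17 Å, the calculated length 2.10 Å.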